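`C[c:5]1[n:1][n:4][n:8](-c2cc(F)cc(F)c2)[n:6]1`

A methyl group sits on C5 and a difluorophenyl group sits on N8 of the reactant `C[c:5]1[n:1][n:4][n:8](-c2cc(F)cc(F)c2)[n:6]1`. Its ring is five-membered, with one carbon and four nitrogen atoms. N6 stands between C5 and N8, while N1 and N4 form the adjacent pair on the opposite side of the ring, and these three nitrogen atoms carry no substituent. The step as drawn is `C[c:5]1[n:1][n:4][n:8](-c2cc(F)cc(F)c2)[n:6]1>>C[C:5]#[N+:6][N-:8]c1cc(F)cc(F)c1.[N:1]#[N:4]`. The step drawn here, read from left to right, is a loss of dinitrogen from a 2,5-disubstituted tetrazole to a nitrile imine.

Two ring bonds must break, C5-N1 and N8-N4. As drawn, they differ in kind: C5-N1 joins carbon to nitrogen, and N8-N4 joins nitrogen to nitrogen. N6 remains bonded to both C5 and N8. In the drawn fragment `C[C:5]#[N+:6][N-:8]c1cc(F)cc(F)c1`, C5 and N6 are joined by a triple bond, N6 has a formal positive charge and N8 a formal negative charge. The methyl group remains on C5 and the difluorophenyl group remains on N8. N1 and N4 leave as `N#N`.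

The drawings give both sides of the step, and they leave open how the path between them runs. From the structures, the forecaster reasoned that the stabilisation of the ring would have to be paid for. It reasoned that dinitrogen would be only partly formed at the transition state. The forecaster thought the methyl group on C5 would do little. It expected the two fluorine atoms to ease the negative charge on N8 slightly. The forecaster judged N8-N4 to be the weaker of the two breaking bonds. It expected C5-N1 to be reinforced by the ring, so N8-N4 should stretch first and C5-N1 should follow. The forecaster concluded that the path would pass through one transition state and unfold in two recognisable stages. It judged the energy balance to be near even or mildly uphill, so the transition state should sit near the middle of the path.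

Several questions now stand over the path: how high it climbs, where its saddle point lies, what shape it has, and in what sequence the two ring bonds give way. Turning to the calculation, unless something else is named, an energy here is an electronic energy at B3LYP-D3(BJ)/def2-SVP in the gas phase, and a barrier is counted from the minimum at the reactant end of the path. Bond orders are Wiberg bond orders in the IAO basis.

The place to look in the molecule is the pair of ring bonds C5-N1 and N8-N4. 3% into the stretch of the path in which the bonds change, the electronic energy at B3LYP-D3(BJ)/def2-SVP in the gas phase stands at 11.7 kcal/mol above the minimum at the reactant end of the path; C5-N1 is 1.37 Å long (bond order 1.27), N8-N4 is 1.46 Å long (1.13).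

Where on the path does the transition state lie? The transition state comes at 60% of the stretch of the path in which the bonds change. The blind forecast that the transition state would be central does not hold: judged by how far the bond changes have come, the transition state is late.

The height of that saddle point is the next matter to take up. For the climb to it, the calculation finds a barrier of 37.6 kcal/mol in electronic energy above the minimum at the reactant end of the path at B3LYP-D3(BJ)/def2-SVP in the gas phase. Beside it stands a barrier of 44.9 kcal/mol in electronic energy above the minimum at the reactant end of the path at ωB97M-V/def2-TZVP//B3LYP-D3(BJ)/def2-SVP in the gas phase. As to the height of the climb, the blind forecast of 40.0 kcal/mol for the barrier in electronic energy above the minimum at the reactant end of the path at B3LYP-D3(BJ)/def2-SVP in the gas phase lies 2.4 kcal/mol over the calculated value.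

The blind forecast that the path would run in two stages does not hold: the path has a single stage.

How do the two breaking ring bonds divide their change along the stretch? N8-N4 reaches half of its change at 32% of the stretch of the path in which the bonds change, and C5-N1 reaches half of its change at 55% of that stretch. For the sequence of the two bonds, the blind forecast that N8-N4 would change before C5-N1 along the path holds: along the path N8-N4 changes before C5-N1.

Past the saddle point, the same pair of ring bonds is the thing to look at once more. 76% into the stretch of the path in which the bonds change, the electronic energy at B3LYP-D3(BJ)/def2-SVP in the gas phase stands at 33.3 kcal/mol above the minimum at the reactant end of the path; C5-N1 is 2.06 Å long (bond order 0.23), N8-N4 is 2.30 Å long (0.17). The point at 76% of that stretch is not the path's end: its energy stands 17.0 kcal/mol above the minimum at the product end of the path. The calculation gives a 16.3 kcal/mol reaction energy in electronic energy between the minima at the two ends of the path at B3LYP-D3(BJ)/def2-SVP in the gas phase. At this level, the step is further uphill than the near even or mildly uphill balance that the forecaster expected.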